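The forecaster saw the structures and the bonds that change, and it saw no number from the calculation. The step as drawn is `C[c:6]1c(=O)o[cH:5][cH:3][cH:2]1.OC[C:7]#[CH:1]>>C[C@:6]12C(=O)O[C@H:5]([CH:3]=[CH:2]1)[CH:1]=[C:7]2CO`. As drawn, from left to right, this step is a Diels-Alder reaction of a 2-pyrone with an alkyne. Partner A is `C[c:6]1[cH:2][cH:3][cH:5]oc1=O`, which bears C2, C3, C5 and C6, and partner B is `[CH:1]#[C:7]CO`, which bears C1 and C7.

Partner A is a six-membered ring. C6 carries the methyl group and stands next to the ring carbonyl carbon, and C5 is bonded to the ring oxygen. Partner B is a terminal alkyne, with the hydrogen on C1 and the hydroxymethyl group on C7. Two bonds form, C6-C7 and C5-C1, and the product is a bridged bicyclic lactone. C2-C3 rises to a double bond, while C6-C2 and C3-C5 drop to single bonds and C7-C1 drops from a triple to a double bond.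

The forecaster reasoned that the alkyne was essentially unactivated and that the pyrone was only mildly electron-poor, so that little donor-acceptor matching would lower the barrier. It expected the loss of delocalization in the ring to push the barrier up further. It also expected the close arrangement of the two partners to add an entropic cost. The forecaster expected the two forming bonds to be unequal. It reasoned that C6 would become quaternary, with its methyl group near the hydroxymethyl group on C7. It thought that C5 and the terminal carbon C1 should approach freely. It expected C5-C1 to be the shorter of the two at the transition state. The forecaster pictured both distances between a broken contact and a finished bond, and it expected the transition state to be central.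

Now to the calculation, which locates a transition state with a single imaginary frequency of 500i cm-1, and the path runs in one stage. The optimised structure has C6-C7 at 2.45 Å at the transition state. The forecast of 2.42 Å for C6-C7 is 0.03 Å shorter than the calculated value and counts as a hit. The other forming bond comes in with C5-C1 at 2.06 Å. The forecast of 2.20 Å for C5-C1 is 0.14 Å longer than the calculated value and counts as a hit. For scale, the finished bonds have C6-C7 at 1.54 Å at the product end of the path and C5-C1 at 1.52 Å.

Next comes the energy. Unless something else is named, an energy here is a free energy (harmonic, 1 M) at PBE0-D3(BJ)/def2-SVP on geometries from B3LYP-D3(BJ)/def2-SVP in the gas phase, and a barrier is counted from the complex of the two partners. One measure of the climb is a barrier of 18.0 kcal/mol in electronic energy above the separated molecules at B3LYP-D3(BJ)/def2-SVP in the gas phase. The main figure is a barrier of 29.4 kcal/mol in free energy (harmonic, 1 M) above the complex of the two partners at PBE0-D3(BJ)/def2-SVP//B3LYP-D3(BJ)/def2-SVP in the gas phase. The blind forecast of 33.0 kcal/mol for the barrier in free energy (harmonic, 1 M) above the complex of the two partners at PBE0-D3(BJ)/def2-SVP//B3LYP-D3(BJ)/def2-SVP in the gas phase lies 3.6 kcal/mol over the calculated value. The path ends with a -28.8 kcal/mol reaction energy in free energy (harmonic, 1 M) between the minima at the two ends of the path at PBE0-D3(BJ)/def2-SVP//B3LYP-D3(BJ)/def2-SVP in the gas phase.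

What does bending into shape cost each molecule? The electronic distortion energy of partner B at B3LYP-D3(BJ)/def2-SVP in the gas phase, 13.8 kcal/mol, is smaller than that of partner A, 20.1 kcal/mol. Against that stands an electronic interaction energy of -15.8 kcal/mol between the two distorted partners at the transition state at B3LYP-D3(BJ)/def2-SVP in the gas phase.

Now the bonds themselves. Charges are IAO charges and bond orders are Wiberg bond orders in the IAO basis, at B3LYP-D3(BJ)/def2-SVP. The two forming bonds show C6-C7 with a bond order of 0.25 at the transition state and C5-C1 with a bond order of 0.42. Inside the pyrone ring the calculation has C2-C3 with a bond order of 1.46, C6-C2 with a bond order of 1.40 and C3-C5 with a bond order of 1.33. The alkyne has C7-C1 with a bond order of 2.42. The two molecules carry a net charge of 0.01 e on partner A at the transition state and a net charge of -0.01 e on partner B at the transition state. C6-C7 has covered 26% of the way to its product bond order at the transition state, and C5-C1 has covered 42% of the way to its product bond order. On average the two forming bonds stand at 34% of their change in bond order. At the transition state, C6-C7 is less advanced than C5-C1. The motion across the saddle point divides up as well: C6-C7 makes up 26% of the stretching of the two forming bonds in the imaginary mode, and C5-C1 makes up 74% of the stretching of the two forming bonds in the imaginary mode. As for the look of the transition state, the blind forecast that the transition state would be central does not hold: the transition state is early.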